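Same two molecules, two ways to join them. I write them down: `N#C[C:6]1=[CH:8][CH:1]=[CH:3]C1` and `C[C:2]#[C:9]C#N`. One is a five-membered ring. Its diene runs C6, C8, C1, C3, and a methylene closes the ring. The cyano group sits on C6, and C3 carries a hydrogen. The other is an alkyne with C2 and C9 at its triple bond. C2 carries the methyl group. C9 carries the cyano group.

The diene has two ends, C6 and C3. The alkyne has two ends, C2 and C9. Two pairings exist, and I take them one at a time.

On the ortho path, C6-C9 forms and C3-C2 forms: `N#C[C:6]1=[CH:8][CH:1]=[CH:3]C1.C[C:2]#[C:9]C#N>>C[C:2]1=[C:9](C#N)[C@@:6]2(C#N)C[C@@H:3]1[CH:1]=[CH:8]2`. The new bond at C6 joins the two carbons that bear cyano groups. Those groups end up on neighbouring ring atoms.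

On the meta path, C6-C2 forms and C3-C9 forms: `N#C[C:6]1=[CH:8][CH:1]=[CH:3]C1.C[C:2]#[C:9]C#N>>C[C:2]1=[C:9](C#N)[C@H:3]2C[C@:6]1(C#N)[CH:8]=[CH:1]2`. Now C6 meets the carbon with the methyl group. In this product the two cyano-bearing carbons are joined through C2.

The rest of the change reads the same way in both drawings. Two bonds form. C6-C8 and C1-C3 drop to single bonds. C8-C1 rises to a double bond. The alkyne's triple bond becomes a double bond. The methylene ends up as a one-atom bridge. So the paths differ in which end meets which, and in nothing else that I can draw.

I fix my terms now: by bond order is meant the Wiberg bond order in the IAO basis, by charge the IAO charge, at B3LYP-D3(BJ)/def2-SVP.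

What stays open? How far have the new bonds come at each saddle point? How high is each barrier? Do the two new bonds keep pace on each path? I take these in order.

I begin with the ortho path. The reacting atoms form a ring of six atoms at its saddle point. The optimised structure has lengths of 2.51 Å for C6-C9 and 2.04 Å for C3-C2 at the ortho transition state.

Next, the meta path. Its reacting atoms also form a ring of six atoms. Here the calculation has lengths of 2.26 Å for C6-C2 and 2.20 Å for C3-C9 at the meta transition state.

Where do these two saddle points lie along their paths? The transition state is early in both paths.

Now the heights, and I need a convention for them. Here the level is ωB97M-V/def2-TZVP//B3LYP-D3(BJ)/def2-SVP in the gas phase, energies are told in electronic energy and a barrier is measured from the separated molecules, save where something else is named.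

With that fixed, I set the two barriers side by side. From the ortho path to the meta path the barrier in electronic energy above the separated molecules at ωB97M-V/def2-TZVP//B3LYP-D3(BJ)/def2-SVP in the gas phase goes down by 3.2 kcal/mol, from 22.7 kcal/mol to 19.5 kcal/mol.

That gives me the verdict on the barriers. The meta path is favoured over the ortho path, of the paths computed.

Next I ask what sets the two saddle points apart, and I start with the new bonds. Which of them has come further on the ortho path? At the ortho transition state, C3-C2 is further along than C6-C9.

And on the meta path? C3-C9 and C6-C2 are about equally far along at the meta transition state.

Now the charges. C2 and C9 swap their partners between the paths, so I read those two atoms. The calculation places -0.11 e on C9 at the ortho transition state, with 0.02 e on C2.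

The other path carries -0.12 e on C9 at the meta transition state, with 0.04 e on C2.

I move to the diene ends. The two paths are about the same in the charge on C6 and the charge on C3, all at the transition state.

That leaves the products, the two bicyclic structures I drew. The reaction energy in electronic energy between the separate, relaxed molecules of the two sides at ωB97M-V/def2-TZVP//B3LYP-D3(BJ)/def2-SVP in the gas phase on the ortho path, -32.3 kcal/mol, is higher than that on the meta path, -34.2 kcal/mol.

One last look, at the level used for the geometries. The barrier in electronic energy above the separated molecules at B3LYP-D3(BJ)/def2-SVP in the gas phase on the ortho path, 17.1 kcal/mol, is higher than that on the meta path, 15.7 kcal/mol.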